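What the forecaster had in front of it were the structures and the bonds that change; what it lacked was every number of the calculation. The step is drawn as `FC(F)(F)[C:3]([CH:2]=[CH2:6])=[CH2:7].C[C:8](C)=[CH:4][N+](=O)[O-]>>C[C:8]1(C)[CH2:7][C:3](C(F)(F)F)=[CH:2][CH2:6][C@@H:4]1[N+](=O)[O-]`. The step drawn here, read from left to right, is a Diels-Alder reaction. Partner A is `[CH2:6]=[CH:2][C:3](=[CH2:7])C(F)(F)F`, which bears C2, C3, C6 and C7, and partner B is `C[C:8](C)=[CH:4][N+](=O)[O-]`, which bears C4 and C8. The drawing places the trifluoromethyl group on C3, the nitro group on C4 and two methyl groups on C8. C6-C4 and C7-C8 are the two bonds that form, and they close a six-membered ring. In the same step C2-C3 rises to a double bond, while C6-C2, C3-C7 and C4-C8 each drop to a single bond.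

The forecaster reasoned that the nitro group would drain partner B and that the trifluoromethyl group would drain partner A. It expected a weak match between the two, and it reasoned that the entropic cost of bringing two molecules together would come on top of the electronic barrier. For the lengths, the forecaster expected a clear difference between the two forming bonds. It reasoned that C6-C4 would be the tighter bond because C4 would carry the strongest polarization from the nitro group (a mistaken premise, since the nitro group makes the far carbon, C8, the electrophilic end) and would face the less encumbered terminus C6. It also reasoned that C7-C8 would stay long, kept apart by the two methyl groups on C8 and the trifluoromethyl group next to C7. The forecaster judged that the forming bonds would be neither very short nor very long on average, and it concluded that the transition state would be central.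

Start with the bond to the nitro-bearing carbon. The optimised saddle point has a C6-C4 distance of 2.34 Å at the transition state. The forecast of 2.15 Å for C6-C4 proved 0.19 Å too short. The bond to the carbon with the two methyl groups comes next, and the same structure shows a C7-C8 distance of 2.18 Å. The forecast of 2.60 Å for C7-C8 proved 0.42 Å too long. In the closed ring, the path ends with a C6-C4 distance of 1.53 Å at the product end of the path and a C7-C8 distance of 1.54 Å.

How far have the bonds come at the saddle point? The bond orders are of Wiberg's kind, in the IAO basis and the charges are IAO charges, at B3LYP-D3(BJ)/def2-SVP. The computed structure carries a C6-C4 bond order of 0.31 at the transition state and a C7-C8 bond order of 0.38. Within the framework of partner A it has a C2-C3 bond order of 1.32, a C6-C2 bond order of 1.56 and a C3-C7 bond order of 1.47, and partner B contributes a C4-C8 bond order of 1.40. C6-C4 has made 31% of its change in bond order, and C7-C8 has made 38% of its change in bond order. The two forming bonds have made 35% of their change in bond order on average, with a synchronicity of 0.89 at the transition state. The blind forecast that the transition state would be central does not hold: the transition state is early.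

What remains is the energy of the step. What follows is free energy (low modes after Grimme, 1 atm) at ωB97M-V/def2-TZVP on geometries from B3LYP-D3(BJ)/def2-SVP in the gas phase, with each barrier counted from the separated molecules, wherever nothing else is named. Partner by partner, the 17.8 kcal/mol of electronic energy to distort partner A, the 16.0 kcal/mol of electronic energy to distort partner B and the electronic interaction energy of -21.8 kcal/mol between them add up to the barrier of 12.0 kcal/mol in electronic energy above the separated molecules at B3LYP-D3(BJ)/def2-SVP in the gas phase. Across the whole step the calculation arrives at a reaction energy of -30.5 kcal/mol at ωB97M-V/def2-TZVP//B3LYP-D3(BJ)/def2-SVP in the gas phase, in free energy (low modes after Grimme, 1 atm), between the separate, relaxed molecules of the two sides. For the climb itself it yields a 35.6 kcal/mol barrier at ωB97M-V/def2-TZVP//B3LYP-D3(BJ)/def2-SVP in the gas phase, in free energy (low modes after Grimme, 1 atm), above the separated molecules. The blind forecast of 34.0 kcal/mol for the barrier in free energy (low modes after Grimme, 1 atm) above the separated molecules at ωB97M-V/def2-TZVP//B3LYP-D3(BJ)/def2-SVP in the gas phase proved 1.6 kcal/mol too low, which counts as a hit.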